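The question is which bonds change in the step `C[CH2:6][NH:3][CH2:1][CH2:8]C>>C/[CH:6]=[NH+:3]\[CH2-:1].C[CH3:8]` and what barrier this step has. N3 is the nitrogen of a secondary amine, `C[CH2:8][CH2:1][NH:3][CH2:6]C`, and bears one hydrogen and two alkyl groups. On one side stands an ethyl group, attached through C6, which carries a methyl group and two hydrogens, one of them H6. On the other side stands a propyl group, attached through C1, which carries two hydrogens and is bonded to C8; C8 carries two hydrogens and a methyl group. A class means here the same pattern of bonds that form, break or change their order, between the same elements; its members are steps of two public data sets, computed anew.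

One neutral molecule is the reactant, and two molecules are the products. The C1-C8 bond breaks, and this splits the propyl group between its first two carbons as counted from nitrogen. The C6-H6 bond breaks as well, and the C8-H6 bond forms in the same step: H6 passes from C6 to C8. At the saddle point C6, N3, C1, C8 and H6 form a ring of five atoms. The two methyl groups lie outside these reacting atoms.

C8, now bearing the former H6, ends up in ethane, `CC`. The other product, `[CH2-:1]/[NH+:3]=[CH:6]\C`, is an azomethine ylide. In it C6-N3 rises to a double bond, N3 bears a formal positive charge and keeps its hydrogen, C1 is a methylene end with a formal negative charge, and C6 keeps its methyl group and one hydrogen. C1-N3 is drawn as a single bond on both sides of the arrow.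

Barriers from the minimum at the reactant end of the path, in electronic energy, in the gas phase, on geometries optimised at B3LYP-D3(BJ)/def2-SVP. This step's barrier reads 80.3 kcal/mol at B3LYP/def2-SVP and 79.7 kcal/mol at B3LYP-D3(BJ)/def2-SVP, a move by -0.6 kcal/mol. In its class, 79 steps computed alike, the same change comes to -0.2 kcal/mol in the median and to between -0.6 kcal/mol and +0.7 kcal/mol in eight of ten: this step lies at the lower edge of that span. Between B3LYP/def2-SVP and B3LYP-D3(BJ)/def2-SVP the class's median move is small, -0.2 kcal/mol: on a next step of this class computed alike it is the allowance that counts: 0.9 kcal/mol around the barrier at B3LYP/def2-SVP with the median added, as in eight of ten or more of these steps. On this step itself 80.3 kcal/mol with the median added gives 80.1 kcal/mol, 0.4 kcal/mol from the 79.7 kcal/mol at B3LYP-D3(BJ)/def2-SVP: within that allowance; without the median added the miss is 0.6 kcal/mol; this step is one of the 79 steps counted.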